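Question: for the exo cycloaddition of `[CH2:3]=[CH:6]/[CH:1]=[CH:5]/Cl` to `O=C1[CH:8]=[CH:2]C(=O)N1C1CC1`, how high is the barrier, and how does the number depend on the level at which it is evaluated?

Answer. Two new bonds are needed: C3-C8 forms and C5-C2 forms. Within the chlorodiene `Cl/[CH:5]=[CH:1]/[CH:6]=[CH2:3]`, C3-C6 drops to a single bond, C1-C5 drops to a single bond, and C6-C1 rises to a double bond. In the imide `O=C1N(C2CC2)C(=O)[CH:2]=[CH:8]1`, C8-C2 drops to a single bond. The chlorine stays on C5, and the cyclopropyl group stays on the nitrogen. The product is `O=C1N(C2CC2)C(=O)[C@H:2]2[C@H:5](Cl)[CH:1]=[CH:6][CH2:3][C@@H:8]12`, in which a new carbocycle shares the C2-C8 edge with the imide ring. At the saddle point the reacting atoms C3, C6, C1, C5, C2 and C8 make up a ring of six atoms, and the arrangement is exo.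

The saddle point and the minima on both sides were optimised at B3LYP-D3(BJ)/def2-SVP in the gas phase; every other level named below is a single point on those structures. As for the convention, barriers are counted from the separated molecules; unless something else is named they are given in electronic energy, in the gas phase, at B3LYP-D3(BJ)/def2-SVP.

What does the geometry's own level give? The calculation finds a barrier of 8.8 kcal/mol in electronic energy above the separated molecules at B3LYP-D3(BJ)/def2-SVP in the gas phase, and the step ends with a -47.9 kcal/mol reaction energy in electronic energy between the separate, relaxed molecules of the two sides at B3LYP-D3(BJ)/def2-SVP in the gas phase.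

What share of this number belongs to the dispersion term? Here, at B3LYP-D3(BJ)/def2-SVP, in electronic energy, the D3(BJ) dispersion term lowers the barrier, counted from the separated molecules, by 11.3 kcal/mol. With that term left out and the basis set kept, the result is a barrier of 20.1 kcal/mol in electronic energy above the separated molecules at B3LYP/def2-SVP//B3LYP-D3(BJ)/def2-SVP in the gas phase, beside a -38.1 kcal/mol reaction energy in electronic energy between the separate, relaxed molecules of the two sides at B3LYP/def2-SVP//B3LYP-D3(BJ)/def2-SVP in the gas phase.

What comes out with the other basis set for the same uncorrected functional? The single points yield a barrier of 20.2 kcal/mol in electronic energy above the separated molecules at B3LYP/6-31G(d)//B3LYP-D3(BJ)/def2-SVP in the gas phase, along with a -37.7 kcal/mol reaction energy in electronic energy between the separate, relaxed molecules of the two sides at B3LYP/6-31G(d)//B3LYP-D3(BJ)/def2-SVP in the gas phase. Against the geometry's own level, in electronic energy in the gas phase, the change from B3LYP-D3(BJ)/def2-SVP to B3LYP/6-31G(d)//B3LYP-D3(BJ)/def2-SVP raises the barrier, counted from the separated molecules, by 11.4 kcal/mol.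

Which values does the remaining level give? For the reaction energy it has a -50.5 kcal/mol reaction energy in electronic energy between the separate, relaxed molecules of the two sides at ωB97X-D/6-311+G(d,p)//B3LYP-D3(BJ)/def2-SVP in the gas phase. For the climb to the saddle point it has a barrier of 15.6 kcal/mol in electronic energy above the separated molecules at ωB97X-D/6-311+G(d,p)//B3LYP-D3(BJ)/def2-SVP in the gas phase. Set against the level of the optimisation, in electronic energy in the gas phase, the change from B3LYP-D3(BJ)/def2-SVP to ωB97X-D/6-311+G(d,p)//B3LYP-D3(BJ)/def2-SVP raises the barrier, counted from the separated molecules, by 6.9 kcal/mol.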